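Question: what does "the barrier" mean for the cycloaddition of `[CH2:1]=[CH:3]/[CH:4]=[CH:9]/Cl` and `[O:7]=[CH:6]C1CC1` to `Cl[C@@H]1C=CCO[C@H]1C1CC1`, and which numbers may be quoted for it?

Two bonds form: C9-C6 is a new bond between the chlorine-bearing carbon and the aldehyde carbon, and C1-O7 is a new bond between the methylene end and the oxygen. Within the four-carbon chain, C4-C3 rises to a double bond, while C9-C4 drops to a single bond and C3-C1 drops to a single bond. In the aldehyde, C6-O7 drops to a single bond. The reacting atoms form a ring of six atoms at the transition state, and its shape is exo. How high is this one saddle point, and how does the answer depend on the kind of energy, the level and the medium?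

An energy needs a convention: what follows is electronic energy at ωB97M-V/def2-TZVP on geometries from B3LYP-D3(BJ)/def2-SVP in the gas phase wherever nothing else is named, with each barrier counted from the separated molecules. On that footing the computed result is a barrier of 28.2 kcal/mol in electronic energy above the separated molecules at ωB97M-V/def2-TZVP//B3LYP-D3(BJ)/def2-SVP in the gas phase.

Now the kind of energy, one after another. Vibrations at rest come in, giving a barrier of 30.3 kcal/mol in electronic energy with zero-point energy above the separated molecules at ωB97M-V/def2-TZVP//B3LYP-D3(BJ)/def2-SVP in the gas phase. The thermal terms lead to a barrier of 29.2 kcal/mol in enthalpy above the separated molecules at ωB97M-V/def2-TZVP//B3LYP-D3(BJ)/def2-SVP in the gas phase. The next kind is a barrier of 43.5 kcal/mol in free energy (harmonic, 1 atm) above the separated molecules at ωB97M-V/def2-TZVP//B3LYP-D3(BJ)/def2-SVP in the gas phase. As a shift, going from electronic energy to free energy (harmonic, 1 atm) at B3LYP-D3(BJ)/def2-SVP in the gas phase raises the barrier, counted from the separated molecules, by 15.3 kcal/mol. With the soft vibrations treated differently, the calculation finds a barrier of 44.1 kcal/mol in free energy (low modes after Grimme, 1 atm) above the separated molecules at ωB97M-V/def2-TZVP//B3LYP-D3(BJ)/def2-SVP in the gas phase. The standard state of a free energy for dissolved species is a fixed reference concentration of one mole per litre for every species, in place of a reference pressure. Referred to that state, the saddle point lies at a barrier of 41.7 kcal/mol in free energy (harmonic, 1 M) above the separated molecules at ωB97M-V/def2-TZVP//B3LYP-D3(BJ)/def2-SVP in the gas phase, or at a barrier of 42.2 kcal/mol in free energy (low modes after Grimme, 1 M) above the separated molecules at ωB97M-V/def2-TZVP//B3LYP-D3(BJ)/def2-SVP in the gas phase.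

Next the level of theory, side by side: with the saddle point and the minima on both sides kept as optimised at B3LYP-D3(BJ)/def2-SVP, the barrier in electronic energy above the separated molecules in the gas phase comes to 22.6 kcal/mol at B3LYP-D3(BJ)/def2-SVP, 31.1 kcal/mol at B3LYP/6-31G(d), 26.9 kcal/mol at B3LYP-D3(BJ)/def2-TZVP, 28.6 kcal/mol at ωB97X-D/6-311+G(d,p) and 28.2 kcal/mol at ωB97M-V/def2-TZVP. Against the geometry's own level, in electronic energy in the gas phase, the change from B3LYP-D3(BJ)/def2-SVP to B3LYP/6-31G(d)//B3LYP-D3(BJ)/def2-SVP raises the barrier, counted from the separated molecules, by 8.5 kcal/mol. Likewise, in electronic energy in the gas phase, the change from B3LYP-D3(BJ)/def2-SVP to B3LYP-D3(BJ)/def2-TZVP//B3LYP-D3(BJ)/def2-SVP raises the barrier, counted from the separated molecules, by 4.3 kcal/mol. Finally among the levels, in electronic energy in the gas phase, the change from B3LYP-D3(BJ)/def2-SVP to ωB97X-D/6-311+G(d,p)//B3LYP-D3(BJ)/def2-SVP raises the barrier, counted from the separated molecules, by 6.0 kcal/mol.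

The medium remains. For acetonitrile, going from the gas phase to a conductor-like polarizable continuum model of acetonitrile at B3LYP-D3(BJ)/def2-SVP, in electronic energy, raises the barrier, counted from the separated molecules, by 1.8 kcal/mol, and going from the gas phase to the SMD (solvation model based on density) continuum model of acetonitrile at B3LYP-D3(BJ)/def2-SVP, in electronic energy, raises the barrier, counted from the separated molecules, by 1.2 kcal/mol. For toluene, going from the gas phase to a conductor-like polarizable continuum model of toluene at B3LYP-D3(BJ)/def2-SVP, in electronic energy, moves the barrier, counted from the separated molecules, by 1.0 kcal/mol, which counts as about the same, and going from the gas phase to the SMD (solvation model based on density) continuum model of toluene at B3LYP-D3(BJ)/def2-SVP, in electronic energy, moves the barrier, counted from the separated molecules, by 1.0 kcal/mol, which counts as about the same.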